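Given the two molecules and the ring drawn next, how far have the new bonds come at the saddle point, and what does the climb there cost? The step as drawn is `COC(=O)[C:6](C(=O)OC)=[S+:5][O-:4].FC(F)(F)[C:3]#[CH:9]>>COC(=O)[C:6]1(C(=O)OC)[S:5][O:4][C:3](C(F)(F)F)=[CH:9]1`. As drawn, from left to right, this step is a 1,3-dipolar cycloaddition of a sulfine (a thiocarbonyl oxide) to an alkyne. Partner A is `COC(=O)[C:6](=[S+:5][O-:4])C(=O)OC`, which bears O4, S5 and C6, and partner B is `[CH:9]#[C:3]C(F)(F)F`, which bears C3 and C9.

In partner A, C6 carries two ester groups and is double-bonded to S5, which bears the positive formal charge; S5 is bonded in turn to O4, which bears the negative formal charge. In partner B, C3 carries the trifluoromethyl group and is triple-bonded to C9, which carries a hydrogen. Two bonds form, C6-C9 and O4-C3. The product ring holds five atoms: C6, S5, O4, C3 and C9. In the drawing, C6-S5 drops to a single bond and C9-C3 drops to a double bond. Three questions are open from the structures. Does an intermediate stand between the two partners and the ring? How evenly do the new bonds take shape? Which partner gives up electrons on the way?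

On the first question, the path runs in one stage. The optimised saddle point has lengths of 2.24 Å for C6-C9 and 2.09 Å for O4-C3 at the transition state. The finished ring has a C6-C9 distance of 1.51 Å at the product end of the path and an O4-C3 distance of 1.35 Å. For the electronic picture of these geometries, the charges are IAO charges and the bond orders are of Wiberg's kind, in the IAO basis, at B3LYP-D3(BJ)/def2-SVP. The bond order of C6-C9 at the transition state, 0.31, and that of O4-C3, 0.31, are about the same, and the calculation assigns a synchronicity of 0.95 at the transition state. On average the two forming bonds stand at 30% of their change in bond order at the transition state, and the saddle point is early. The neighbouring bonds of the ring carry a bond order of 1.28 for C6-S5 at the transition state, a bond order of 2.47 for C9-C3 and a bond order of 1.21 for S5-O4.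

Now the flow of electrons between the partners. Partner B has given up 0.03 e of charge at the transition state, and partner A has taken up 0.03 e of charge at the transition state. Energies enter from here on: unless the sentence names something else, read every energy as electronic energy at ωB97M-V/def2-TZVP on geometries from B3LYP-D3(BJ)/def2-SVP in the gas phase and every barrier as measured from the complex of the two partners. Turning to the frontier orbitals, the gap from the HOMO of partner A to the LUMO of partner B at B3LYP-D3(BJ)/def2-SVP, 7.2 eV, is larger than the gap from the HOMO of partner B to the LUMO of partner A at B3LYP-D3(BJ)/def2-SVP, 5.5 eV.

How high is the saddle point? The climb comes out as a barrier that comes to 26.4 kcal/mol in electronic energy above the complex of the two partners at ωB97M-V/def2-TZVP//B3LYP-D3(BJ)/def2-SVP in the gas phase. What does each partner pay to bend into shape? The electronic distortion energy of partner B at B3LYP-D3(BJ)/def2-SVP in the gas phase, 8.5 kcal/mol, is smaller than that of partner A, 14.8 kcal/mol. Set against the attraction between the bent partners, the 14.8 kcal/mol of electronic energy to distort partner A, the 8.5 kcal/mol of electronic energy to distort partner B and the electronic interaction energy of -12.5 kcal/mol between them add up to the barrier of 10.8 kcal/mol in electronic energy above the separated molecules at B3LYP-D3(BJ)/def2-SVP in the gas phase. Where does the step end? The path closes with a reaction energy of -52.3 kcal/mol in electronic energy between the minima at the two ends of the path at ωB97M-V/def2-TZVP//B3LYP-D3(BJ)/def2-SVP in the gas phase.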